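`Br[c:4]1o[cH:2][cH:7][cH:3]1.C1CC1[CH:6]=[O:9]`

On seeing the two structures, the forecaster thought of a ring that would be reluctant to give up its stabilisation. It reasoned that the carbonyl group would be a poor reaction partner while it carries only a cyclopropyl group. The bromine on C4 was thought to damp the ring's readiness to attack at the very carbon that must bond. The forecaster expected a product that would be about level with the starting molecules or above them in free energy, and it reasoned that this would keep the climb steep. On geometry, the forecaster argued that C6 should engage the ring sooner than O9 would. The carbon-carbon contact was therefore expected to be the tighter of the two, with the carbon-oxygen contact expected to be noticeably longer. Both contacts were expected to stand well short of their final lengths, and the forecaster judged that the transition state would be central.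

What has to be fixed before any number is asked for? The names and the bonds. In the calculation partner A is `Br[c:4]1[cH:3][cH:7][cH:2]o1`, which bears C2, C3, C4 and C7, and partner B is `[O:9]=[CH:6]C1CC1`, which bears C6 and O9. The whole change reads `Br[c:4]1o[cH:2][cH:7][cH:3]1.C1CC1[CH:6]=[O:9]>>Br[C@:4]12O[C@H:2]([CH:7]=[CH:3]1)[O:9][C@H:6]2C1CC1`. As drawn, C4-C6 forms and C2-O9 forms. C3-C7 rises to a double bond, while C4-C3 drops to a single bond, C7-C2 drops to a single bond and C6-O9 drops to a single bond. The reacting atoms make a ring of six at the saddle point, and the path treated is the exo one.

Is the stationary point a true saddle, and how does the path run through it? The optimised structure has a single imaginary frequency of 573i cm-1, and along the path the bonds change in one stage.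

How close has C6 come to C4? The saddle point shows C4-C6 measuring 1.96 Å at the transition state. On this contact, the forecast of 2.05 Å for C4-C6 is 0.09 Å longer than the calculated value and counts as a hit. For scale, the same pair ends as C4-C6 measuring 1.58 Å at the product end of the path.

And the oxygen end? There the geometry has C2-O9 measuring 1.93 Å at the transition state. The forecast of 2.25 Å for C2-O9 is 0.32 Å longer than the calculated value. Its end point is C2-O9 measuring 1.44 Å at the product end of the path.

What yardstick besides length can be asked of the two contacts? A word on definitions comes here: charges are IAO charges and bond orders are Wiberg bond orders in the IAO basis, at B3LYP-D3(BJ)/def2-SVP. By that yardstick C4-C6 stands at 58% of its change in bond order at the transition state, and C2-O9 stands at 44% of its change in bond order. What does the pair amount to? On average the two forming bonds stand at 51% of their change in bond order. Regarding where the saddle point lies along the way, the blind forecast that the transition state would be central holds: this is a central transition state.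

Which way does charge move between the two molecules? The frontier orbitals come in here: the gap from the HOMO of partner B to the LUMO of partner A at B3LYP-D3(BJ)/def2-SVP, 6.8 eV, is larger than the gap from the HOMO of partner A to the LUMO of partner B at B3LYP-D3(BJ)/def2-SVP, 5.7 eV. At the saddle point partner A has given up 0.23 e of charge at the transition state.

Now the energies, and a convention must come before them: what follows is free energy (low modes after Grimme, 1 atm) at ωB97M-V/def2-TZVP on geometries from B3LYP-D3(BJ)/def2-SVP in the gas phase wherever nothing else is named, with each barrier counted from the separated molecules. What does it cost to bend each molecule into its shape at the saddle point? In the decomposition, the 30.4 kcal/mol of electronic energy to distort partner A, the 20.7 kcal/mol of electronic energy to distort partner B and the electronic interaction energy of -24.0 kcal/mol between them add up to the barrier of 27.1 kcal/mol in electronic energy above the separated molecules at B3LYP-D3(BJ)/def2-SVP in the gas phase.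

Does a surrounding medium alter the climb? For the polar case, going from the gas phase to the SMD (solvation model based on density) continuum model of acetonitrile at B3LYP-D3(BJ)/def2-SVP, in electronic energy, moves the barrier, counted from the separated molecules, by 0.1 kcal/mol, which counts as about the same. For the other case, going from the gas phase to the SMD (solvation model based on density) continuum model of toluene at B3LYP-D3(BJ)/def2-SVP, in electronic energy, moves the barrier, counted from the separated molecules, by 0.4 kcal/mol, which counts as about the same.

Where does the product stand? The calculation finds a 19.6 kcal/mol reaction energy in free energy (low modes after Grimme, 1 atm) between the separate, relaxed molecules of the two sides at ωB97M-V/def2-TZVP//B3LYP-D3(BJ)/def2-SVP in the gas phase.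

How much hangs on the choice of functional? One of the alternatives yields a barrier of 46.6 kcal/mol in free energy (low modes after Grimme, 1 atm) above the separated molecules at ωB97X-D/def2-TZVP//B3LYP-D3(BJ)/def2-SVP in the gas phase. Another yields a barrier of 44.5 kcal/mol in free energy (low modes after Grimme, 1 atm) above the separated molecules at M06-2X/def2-TZVP//B3LYP-D3(BJ)/def2-SVP in the gas phase. The reference value is a barrier of 43.1 kcal/mol in free energy (low modes after Grimme, 1 atm) above the separated molecules at ωB97M-V/def2-TZVP//B3LYP-D3(BJ)/def2-SVP in the gas phase. Set against that, the blind forecast of 36.0 kcal/mol for the barrier in free energy (low modes after Grimme, 1 atm) above the separated molecules at ωB97M-V/def2-TZVP//B3LYP-D3(BJ)/def2-SVP in the gas phase lies 7.1 kcal/mol under the calculated value.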